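How do the bonds change in `c1ccc(O[C:9](/[CH:7]=[CH:4]\[CH:6]=[CH2:8])=[CH2:3])cc1>>c1ccc(O[C:9]2=[CH:7][CH:4]=[CH:6][CH2:8][CH2:3]2)cc1`, and how high is the barrier for that step?

Start with the bonds that have to be made and broken. C8-C3 forms, and it is the one new bond: it joins the two methylene ends of the chain. No atom leaves and nothing comes apart, so every other change is a shift of bond order along the chain. C9-C3 drops to a single bond, C4-C7 drops to a single bond, and C8-C6 drops to a single bond. C7-C9 rises to a double bond, and C6-C4 rises to a double bond.

Now read this off the structures. The reactant `[CH2:8]=[CH:6]/[CH:4]=[CH:7]\[C:9](=[CH2:3])Oc1ccccc1` is an open chain of six carbon atoms with three double bonds in alternation: C3 to C9, C7 to C4, C6 to C8. C9 carries the oxygen, and the oxygen carries the phenyl ring. C7, C4 and C6 each bear one hydrogen, and C3 and C8 are the terminal methylene carbons. The double bond between C7 and C4 is drawn cis, with C9 and C6 on the same side of it.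

The product `[CH:4]1=[CH:6][CH2:8][CH2:3][C:9](Oc2ccccc2)=[CH:7]1` has a six-membered ring of carbon atoms. Walk round it: C9, C7, C4, C6, C8, C3 and back to C9. Its double bonds run from C9 to C7 and from C4 to C6, and C3 and C8 now each bear two hydrogens inside the ring. The oxygen stays on C9, and the phenyl ring is the same on both sides of the arrow. The count balances: three double bonds on the left, two on the right, plus the one new single bond. All six changes belong to one step, with one saddle point between the two minima.

How high does that step reach?

No structure was relaxed in a solvent: each number there rests on single points at the gas-phase geometries and is set against the gas phase; energies are electronic, at B3LYP-D3(BJ)/def2-SVP, the barrier counted from the minimum at the reactant end of the path; 0.5 kcal/mol or less counts as about the same. In the calculation, the ring closure has a barrier of 19.9 kcal/mol in the gas phase. For acetonitrile, the conductor-like model lowers the barrier by 0.2 kcal/mol; SMD lowers it by 0.7 kcal/mol: the first counts as about the same as in the gas phase. For toluene, the conductor-like model lowers the barrier by 0.1 kcal/mol; SMD lowers it by 0.6 kcal/mol: the first counts as about the same as in the gas phase. In the conductor-like model the barrier comes out about the same in acetonitrile and in toluene: 0.1 kcal/mol apart. By charge is meant the IAO charge. The labelled atoms are the chain carbons C3, C9, C7, C4, C6 and C8, and at them C8-C3 forms, C6-C4 rises to a double bond, C7-C9 rises to a double bond, C8-C6 drops to a single bond, C4-C7 drops to a single bond, and C9-C3 drops to a single bond. Signs aside, the labelled atoms bear about as much charge at the transition state as at the reactant end of the path. Of every 100 steps computed alike whose labelled atoms bear about as much charge, signs aside, at the transition state, acetonitrile in the conductor-like model lowers the barrier in 51, leaves it about the same in 33 and raises it in 16: this step is one of the 33 with about the same barrier; in SMD acetonitrile lowers this step's barrier.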